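`Fc1cccc[c:9]1[S@@+:1]([CH2-:7])[CH2:2][CH3:8]`

Which bonds are made and broken when this sulfonium ylide gives a sulfide and ethene, and how high is its barrier in two kinds of calculation?

H8-C7 has to be made, and H8-C8 and C2-S1 have to be broken, in this reaction: `Fc1cccc[c:9]1[S@@+:1]([CH2-:7])[CH2:2][CH3:8]>>Fc1cccc[c:9]1[S:1][CH3:7].[CH2:2]=[CH2:8]`. The step drawn here, read from left to right, is an alpha',beta elimination of a free sulfonium ylide over five centres, the ylide carbon taking the beta hydrogen, giving an alkene and a sulfide. The reactant, `[CH2-:7][S@@+:1]([CH2:2][CH3:8])[c:9]1ccccc1F`, is a neutral molecule with two formal charges: S1 carries the positive one, and C7, a methylene carbon bonded to S1, carries the negative one. S1 holds three different carbon groups: that methylene, an ethyl group attached through C2, and an aryl ring attached through C9. The ring carbon adjacent to C9 bears a fluorine. C8 is the methyl end of the ethyl group, and H8 is one of its three hydrogens. In the products, C8-C2 rises to a double bond in ethene, `C=C`, and C7 has become a methyl group on the uncharged S1 of the sulfide `CSc1ccccc1F`.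

Both barriers are electronic energies in the gas phase, counted from the reactant at its lowest located minimum, on geometries from B3LYP-D3(BJ)/def2-SVP. 14.4 kcal/mol at B3LYP-D3(BJ)/def2-SVP, 17.4 kcal/mol at B3LYP-D3(BJ)/def2-TZVP: this step's barrier moves by +3.0 kcal/mol between the two. The median move among 62 steps of its class computed alike is +3.5 kcal/mol; eight of ten moves range from +3.1 kcal/mol to +4.0 kcal/mol: this step lies under the lower end of that span. Take the barrier at B3LYP-D3(BJ)/def2-SVP of a next step computed alike and add the median of its class; the barrier at B3LYP-D3(BJ)/def2-TZVP should lie within 0.5 kcal/mol of that: in the class itself that held for eight of ten or more of the steps. The bare distance between this step's two barriers is 3.0 kcal/mol; the sum with the median, 17.9 kcal/mol, is 0.5 kcal/mol off, within the allowance; that allowance is the span's longer side from the median: a step can lie beyond the end nearer the median and within the allowance. The 62 steps counted do not include this step.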